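Which bonds form and break in this step, and between which atoms? On the left, `C[C:4](=[O:2])[SiH2:7]c1cccc(F)c1`, the carbonyl carbon C4 bears a methyl group and silicon Si7, with O2 doubly bonded to it. Si7 bears two hydrogens and a phenyl ring whose fluorine stands meta to the silicon. On the right stands `C[C:4][O:2][SiH2:7]c1cccc(F)c1`. The step drawn here, read from left to right, is a 1,2-shift of silicon from carbon to oxygen in an acylsilane. The reactant is a neutral molecule in which a carbonyl group is bonded directly to silicon. The product is a neutral isomer of it, an open chain of methyl group, C4, O2 and Si7, with the aryl ring at its silicon end. C4 in the product is drawn with two bonds and no hydrogen, a divalent carbene carbon. O2, a terminal atom on the left, is a bridge between C4 and Si7 on the right. The new bond on the product side is Si7-O2. The bond that is gone is Si7-C4. C4-O2 drops to a single bond. The two bonds named at silicon share Si7, and their other ends, C4 and O2, are the two atoms of the carbonyl group, so silicon changes partner within one pair of neighbouring atoms. Both reaction energies are differences between the reactant and the product, each at its lowest located minimum, product side less reactant side; everything here is at B3LYP-D3(BJ)/def2-SVP in the gas phase, the geometries and harmonic frequencies too; in this class one molecule becomes another. For this step the calculation gives a reaction energy of 34.2 kcal/mol in electronic energy and of 33.3 kcal/mol with zero-point energy: its correction is -0.9 kcal/mol. Every vibration keeps some energy even at absolute zero, its zero-point energy; the number of molecules stays the same, so no free motion is traded for vibration: the correction comes from vibrations that have grown stiffer or softer. Leaving the class aside and counting all 14,077 computed steps in which one molecule becomes another, none larger than 26 non-hydrogen atoms, the correction has a median of 0.0 kcal/mol, and four in five lie between -0.9 kcal/mol and +1.8 kcal/mol; a step of an unknown class can go by its electronic reaction energy alone, give or take 1.8 kcal/mol. For the 105 steps counted in this class alone the correction has a median of -0.7 kcal/mol and spans -0.9 kcal/mol to -0.3 kcal/mol in four cases of five; the step told here stands at the lower end of that range. The finer rule puts the reaction energy with zero-point energy of a further step of the class at its electronic reaction energy less 0.7 kcal/mol, margin 0.4 kcal/mol, that range's farthest reach from its median; neither margin says how accurate a reaction energy is at this level: each measures the spread of the correction. Worked on this step, the rule by the count of molecules keeps 34.2 kcal/mol; computed: 33.3 kcal/mol; 0.9 kcal/mol apart, inside the count's margin of 1.8 kcal/mol. With the class's median instead, 34.2 kcal/mol less 0.7 kcal/mol makes 33.5 kcal/mol, 0.2 kcal/mol away from the computed 33.3 kcal/mol, inside the class's margin of 0.4 kcal/mol; on this step the class's rule is the closer of the two.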